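`Cl[C:6]([CH:2]=[C:7]=[O:4])=[O:1].Cl[C:8]#[CH:5]>>Cl[c:6]1[cH:2][c:7](=[O:4])[cH:5][c:8](Cl)[o:1]1`

`FC(F)(F)[C:6]([CH:2]=[C:7]=[O:4])=[O:1].Cl[C:8]#[CH:5]>>FC(F)(F)[c:6]1[cH:2][c:7](=[O:4])[cH:5][c:8](Cl)[o:1]1`

Each of the two reactions drawn here, read from left to right, is a [4+2] cycloaddition of an alpha-oxoketene with an alkyne to a 4H-pyran-4-one.

What stays the same in both reactions is the alkyne and the chain of four atoms that takes it up. The alkyne carries a chlorine on C8 and a hydrogen on C5. The other molecule is a ketene with a carbonyl attached: O4 is double-bonded to C7, C7 is double-bonded to C2, C2 bears one hydrogen and is joined to C6, and C6 is double-bonded to O1. In the chloro member and the trifluoromethyl member alike, two bonds form: O1-C8 and C7-C5. No bond breaks. O1 and C7 are the ends of the chain, and C8 and C5 bridge those ends, so a ring closes. Within that ring, O1-C6 drops to a single bond, C2-C7 drops to a single bond, and C6-C2 rises to a double bond. C8-C5, a triple bond in the alkyne, stands as a double bond in the ring. The one group that is changed sits on C6: a chlorine in the chloro member, a trifluoromethyl group in the trifluoromethyl member. C6 forms no new bond itself; it stands next to O1, one end of the new bond O1-C8. Each product is a six-membered ring with one oxygen in it. There, O4 stands on C7 as a carbonyl oxygen, chlorine stays on C8, and the changed group stays on C6.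

For either member a barrier is the height above the separated molecules; each structure is optimised at B3LYP-D3(BJ)/def2-SVP, and the harmonic frequencies are computed on it at the same level; which barrier is the lower is said only for gaps over 1.0 kcal/mol; every barrier below is computed at B3LYP-D3(BJ)/def2-SVP in the gas phase; the zero-point-corrected energy is the electronic energy plus the zero-point energy of the harmonic vibrations.

The chloro member comes to a barrier of 16.2 kcal/mol in electronic energy, the trifluoromethyl member to one of 13.2 kcal/mol; the trifluoromethyl member's is the lower by 3.0 kcal/mol.

In the zero-point-corrected energy, the chloro member has a barrier of 16.8 kcal/mol and the trifluoromethyl member one of 13.8 kcal/mol: the trifluoromethyl member has the lower one, by 3.0 kcal/mol.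

From electronic energy to the zero-point-corrected energy the chloro member's barrier moves by +0.6 kcal/mol and the trifluoromethyl member's by +0.6 kcal/mol: taken as the trifluoromethyl member's barrier less the chloro member's, the gap is -3.0 kcal/mol before the change and after, no move to the tenth.

For the 299 pairs counted in this class, which 216 reactions make up, by size, the median move is 1.0 kcal/mol for a barrier and 0.1 kcal/mol for a gap, and eight gaps of ten move by 0.2 kcal/mol or less; 196 of the pairs have a gap that is called in electronic energy: in the zero-point-corrected energy the order is kept in 194 of these, turned round in none and too close to call in 2; this pair is one of those counted.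

Turning to a further pair of the class, the gap in electronic energy carries over to the zero-point-corrected energy as it is, within 0.2 kcal/mol in eight cases of ten; the barriers themselves move at least twice as far: 1.0 kcal/mol in the median against 0.1 kcal/mol; these numbers leave aside how near the harmonic treatment comes to the truth.

This pair's gap moves by 0.0 kcal/mol, within the 0.2 kcal/mol that eight of ten keep; the trifluoromethyl member has the lower barrier in electronic energy and in the zero-point-corrected energy alike: the order holds.

How often such an estimate holds was counted on some computed cases of the class; for further cases it may hold less often.

Outside that comparison, on the same geometries, the more reliable ωB97M-V/def2-TZVP gives electronic barriers of 24.0 kcal/mol for the chloro member and 21.2 kcal/mol for the trifluoromethyl member.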